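In `[CH3:5][OH:4].CC/[CH:1]=[N:8]/C>>[CH2:5]=[O:4].CC[CH2:1][NH:8]C`, H5-C1 and H4-N8 must form, and H5-C5 and O4-H4 must break. As drawn, from left to right, this step is an uncatalysed transfer of two hydrogens from an alcohol to an imine.

What are you looking at on the left? Start with methanol, `[CH3:5][OH:4]`. C5 carries three hydrogens and O4, and O4 carries one hydrogen, H4. Of the three hydrogens on C5, this text names just H5, the one that moves. And the partner? It is the imine `CC/[CH:1]=[N:8]/C`. C1 is double-bonded to N8. C1 bears an ethyl group and one hydrogen, while N8 bears a methyl group and no hydrogen at all. All of these molecules are neutral, and you find no ring in any of them as drawn.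

Where does each hydrogen go? H5 moves from C5 to C1, and H4 moves from O4 to N8. Read it off the labels: the carbon of the alcohol hands its hydrogen to the carbon of the imine, and the oxygen of the alcohol hands its hydrogen to the nitrogen of the imine. How many named atoms take part? Six: C5, O4, H5 and H4 from methanol, C1 and N8 from the imine.

What happens between the heavy atoms? C5-O4 rises to a double bond, and C1-N8 drops to a single bond. Which groups stand aside? The ethyl group on C1, the methyl group on N8 and the two unnamed hydrogens on C5 keep their places.

What comes out on the right? You get formaldehyde, `[CH2:5]=[O:4]`, and the secondary amine `CC[CH2:1][NH:8]C`, whose C1 now bears the former H5 and whose N8 now bears the former H4.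

Barriers from the separated molecules, in electronic energy, in the gas phase, on geometries optimised at B3LYP-D3(BJ)/def2-SVP. This step's barrier is 20.3 kcal/mol at B3LYP-D3(BJ)/def2-SVP and 30.3 kcal/mol at ωB97M-V/def2-TZVP: it moves by +10.0 kcal/mol. For that change the class's median is +10.8 kcal/mol over 76 steps computed alike; eight of ten lie between +10.2 kcal/mol and +12.0 kcal/mol; this step lies under the lower end of that span. The barrier at B3LYP-D3(BJ)/def2-SVP with the class's median added came within 1.2 kcal/mol of the barrier at ωB97M-V/def2-TZVP in eight of ten or more of these steps: allow for as much on a next step of the class. For this step the sum is 31.1 kcal/mol and the barrier at ωB97M-V/def2-TZVP 30.3 kcal/mol: 0.8 kcal/mol apart, within the allowance; the allowance is the longer of the span's two sides, so a step beyond the span's nearer end can still lie within the allowance; taken as it is, the barrier at B3LYP-D3(BJ)/def2-SVP misses that at ωB97M-V/def2-TZVP by 10.0 kcal/mol; this step is one of the 76 steps counted.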